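`O=[C:4]=[CH:8]Br.COC(OC)[CH:7]=[O:2]>>COC(OC)[C@@H:7]1[C@H:8](Br)[C:4](=O)[O:2]1`

`O=[C:4]=[CH:8]Br.FC(F)[CH:7]=[O:2]>>O=[C:4]1[C@H:8](Br)[C@H:7](C(F)F)[O:2]1`

As drawn, from left to right, either reaction is a [2+2] cycloaddition of a ketene with a carbonyl compound to a beta-lactone.

The single change between the two structures is the group on C7. The dimethoxymethyl member has a dimethoxymethyl group there, a carbon bearing two methoxy groups and one hydrogen; the difluoromethyl member has a difluoromethyl group, a carbon bearing two fluorines and one hydrogen. In each member the molecule with that group is an aldehyde: C7 is the carbonyl carbon, with one hydrogen, and it is double-bonded to O2. The partner is bromoketene in both: C8 carries the bromine and a hydrogen and is double-bonded to C4, and C4 is double-bonded to its own oxygen. Two bonds form in both reactions, C8-C7 and C4-O2. C8-C4 drops to a single bond, and so does C7-O2. No atom leaves either molecule. The changed group sits directly on C7, an atom that gains a bond, and its own bonds stay as drawn. Each product is a beta-lactone, a four-membered ring. Its ring runs C4, C8, C7, O2 and back to C4. C4 keeps its exocyclic carbonyl oxygen, C8 holds the bromine, and C7 holds the changed group.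

The kind of energy and the level stay the same throughout: electronic energy, at B3LYP-D3(BJ)/def2-SVP; gaps of 1.0 kcal/mol or less are left uncalled; the zero of both barriers is the separated molecules; no structure is optimised anew in the solvent model: the geometries are the gas-phase ones.

The dimethoxymethyl member's barrier stands at 15.5 kcal/mol and the difluoromethyl member's at 14.5 kcal/mol in the gas phase, a gap of 1.0 kcal/mol: too close to call.

The dimethoxymethyl member comes to a barrier of 16.5 kcal/mol in a conductor-like polarizable continuum model of acetonitrile, the difluoromethyl member to one of 15.1 kcal/mol, a gap of 1.4 kcal/mol with the difluoromethyl member as the lower.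

With the change of medium the dimethoxymethyl member's barrier moves by +1.0 kcal/mol and the difluoromethyl member's by +0.6 kcal/mol; the gap between the two, counted as the difluoromethyl member's barrier less the dimethoxymethyl member's, changes from -1.0 kcal/mol to -1.4 kcal/mol, by 0.4 kcal/mol.

With 455 pairs of 355 reactions of this class counted, the sizes of the moves have these medians: 0.9 kcal/mol for a barrier, 0.7 kcal/mol for a gap; for eight of ten gaps the move is 1.5 kcal/mol or less; among the 332 pairs with a called gap in the gas phase the order is the same in the conductor-like model of acetonitrile for 306, the other way round for 5 and too close to call for 21; this pair is one of those counted.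

With a further pair of the class in view, take the gap in the gas phase as the estimate of the gap in the conductor-like model of acetonitrile, usually to within 1.5 kcal/mol; a barrier by itself moves by 0.9 kcal/mol in the median, more than a gap (0.7 kcal/mol) but less than twice as far; these numbers are on the change of medium alone, not on how true the continuum model is.

The gap of this pair moves by 0.4 kcal/mol, which lies within the 1.5 kcal/mol of eight in ten; in the gas phase the two are too close to call; in the conductor-like model of acetonitrile the difluoromethyl member has the lower barrier.

How often such an estimate holds was counted on some computed cases of the class; for further cases it may hold less often.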